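Student: Which groups sit at the reacting atoms of this step, and which bonds differ between its two sides?

Tutor: Take the drawing, `FC(F)(F)OC[C@:5]1([F:4])[N:7]=[N:3]1>>FC(F)(F)OC[C:5][F:4].[N:7]#[N:3]`. On C5 sit a fluorine, F4, and a methylene group whose oxygen carries a trifluoromethyl group. As drawn, from left to right, this step is a loss of dinitrogen from a diazirine to a carbene. On the left stands one molecule, `[F:4][C:5]1(COC(F)(F)F)[N:7]=[N:3]1`. Its ring has three atoms, C5, N7 and N3, and C5 has four neighbours: F4, the methylene carbon, N7 and N3. The two nitrogens carry no substituent; each is bonded only to C5 and to the other nitrogen, and N7-N3 is drawn as a double bond. On the right stand two separate molecules. One is the carbene `[F:4][C:5]COC(F)(F)F`, in which C5 has two neighbours, F4 and the methylene carbon. The other is dinitrogen, `[N:7]#[N:3]`, made of N7 and N3 alone, with N7-N3 drawn as a triple bond. C5-N7 breaks, and C5-N3 breaks. No new bond joins atoms that were apart on the left.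

Each reaction energy is taken between the separate, relaxed molecules of the two sides; electronic energies in the gas phase are used throughout; the two levels differ in how the energy is computed, not in the structures: the geometries are those of B3LYP-D3(BJ)/def2-SVP. This step's reaction energy reads 10.0 kcal/mol at B3LYP/def2-SVP and 12.1 kcal/mol at B3LYP-D3(BJ)/def2-SVP, a shift of +2.1 kcal/mol. Over 107 counted steps of this class, the shift has a median of +3.3 kcal/mol, eight of ten from +2.5 kcal/mol to +4.5 kcal/mol; this step is among those counted and lies under that span. Given a further step of the class, add 3.3 kcal/mol to its reaction energy at B3LYP/def2-SVP to estimate the one at B3LYP-D3(BJ)/def2-SVP, allowing 1.2 kcal/mol, that span's farthest reach from its median; such a margin covers the move from one level to the other and says nothing of the error left at the second. Applied to this step, the rule turns 10.0 kcal/mol into 13.3 kcal/mol (plus 3.3 kcal/mol); the calculation at B3LYP-D3(BJ)/def2-SVP has 12.1 kcal/mol; the two values lie 1.2 kcal/mol apart, inside the margin; a step beyond the span's end nearer the median can still lie inside the margin, which is the span's longer side. This step's reaction energy is better taken from ωB97M-V/def2-TZVP, which on the same geometries gives +5.8 kcal/mol.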